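Let us put the step on the board and give it time: `C[Se@@:6](=[O:7])[C:2](C)(C)[CH2:8]CC(F)F>>C[Se:6][OH:7].C[C:2](C)=[CH:8]CC(F)F`. The forecaster pictured one motion in which O7 would reach for H8 on C8 while C2-Se6 would lengthen. As drawn, from left to right, this step is a selenoxide syn elimination. We read the drawing slowly. Se6 carries a methyl group and O7 and is joined to C2. C2 bears two methyl groups and C8. C8 carries H8 and a chain that ends in a difluoromethyl group. On the right we find `C[Se:6][OH:7]`, with the former H8 now on O7, and `C[C:2](C)=[CH:8]CC(F)F`, with the new double bond between C2 and C8. Across the arrow, H8-O7 forms, H8-C8 breaks and C2-Se6 breaks, while C8-C2 rises to a double bond and Se6-O7 drops to a single bond.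

The forecaster reasoned that O7 would be strongly basic because the selenium-oxygen bond would be polarized toward oxygen. It reasoned that H8 would be delivered within the molecule, so that no outside base should be needed. The forecaster judged that the tertiary carbon C2 would hold only a weak bond to selenium. A trisubstituted double bond should also help the barrier. The forecaster assumed that the two fluorine atoms would pull only mildly and would loosen H8 slightly. The forecaster inferred a figure for the barrier from these points. It pictured C2-Se6 stretched noticeably and still unbroken at the transition state. The forecaster pictured H8 lying between C8 and O7 with the new bond to oxygen partly formed. The forecaster argued that the proton transfer and the bond cleavage would progress together, and that the transition state should sit in the middle of the path.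

Now we leave the reasoning on the left of the board and turn to what the calculation gives, one question at a time, starting with the distances. For the bond to selenium, the calculation sets C2-Se6 measuring 2.06 Å at the reactant end of the path beside C2-Se6 measuring 2.57 Å at the transition state. The forecast of 2.35 Å for C2-Se6 turned out 0.22 Å too short. For the departing hydrogen, the computed structures put H8-C8 measuring 1.10 Å at the reactant end of the path beside H8-C8 measuring 1.28 Å at the transition state. On the oxygen side we write down H8-O7 measuring 0.98 Å at the product end of the path beside H8-O7 measuring 1.34 Å at the transition state. As to the new bond on oxygen, the forecast of 1.35 Å for H8-O7 turned out 0.01 Å too long, which counts as a hit.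

The structure we are looking at has a single imaginary frequency of 812i cm-1. Which bonds move in that mode? Of the stretching of the three forming and breaking bonds in the imaginary mode, H8-O7 makes up 57%, and of the stretching of the three forming and breaking bonds in the imaginary mode, H8-C8 makes up 43%. Of the stretching of the three forming and breaking bonds in the imaginary mode, C2-Se6 makes up 1%. The same structure carries an angle H8-C8-C2-Se6 of -11° at the transition state.

Next we ask about the electrons, and here bond orders are Wiberg bond orders in the IAO basis and charges are IAO charges, at B3LYP-D3(BJ)/def2-SVP. The optimised structure has a bond order of 0.36 for H8-O7 at the transition state, a bond order of 0.53 for H8-C8 and a bond order of 0.39 for C2-Se6. We write next to them a bond order of 1.27 for C8-C2. The bond order of H8-C8 at the transition state, 0.53, is larger than that of C2-Se6, 0.39. How far has each bond come? C2-Se6 stands at 50% of its change in bond order at the transition state, and H8-C8 stands at 45% of its change in bond order. H8-O7 stands at 43% of its change in bond order. The three forming and breaking bonds have made 46% of their change in bond order on average, with a synchronicity of 0.96 at the transition state. At the transition state, H8-C8 and H8-O7 are about equally far along, and along the path H8-C8 and H8-O7 change together. On the look of this saddle region, the blind forecast that the transition state would be central holds: this is a central transition state. The path runs in one stage.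

We add two pairs of charges to the board. The calculation sets 1.03 e on Se6 at the reactant end of the path beside 0.66 e on Se6 at the transition state. For the carbon that lets go of selenium we note -0.07 e on C2 at the reactant end of the path beside 0.07 e on C2 at the transition state.

That leaves the energies, the last thing we ask about. For these, energies are given in electronic energy at PBE0-D3(BJ)/def2-TZVP//B3LYP-D3(BJ)/def2-SVP in the gas phase and a barrier is counted from the reactant at its lowest located minimum, unless something else is named. The two sides of the arrow are linked by a reaction energy that comes to 3.7 kcal/mol between the separate, relaxed molecules of the two sides, in electronic energy at PBE0-D3(BJ)/def2-TZVP//B3LYP-D3(BJ)/def2-SVP in the gas phase. The climb itself comes out as a barrier of 19.5 kcal/mol above the reactant at its lowest located minimum, in electronic energy at PBE0-D3(BJ)/def2-TZVP//B3LYP-D3(BJ)/def2-SVP in the gas phase. The blind forecast of 19.0 kcal/mol for the barrier in electronic energy above the reactant at its lowest located minimum at PBE0-D3(BJ)/def2-TZVP//B3LYP-D3(BJ)/def2-SVP in the gas phase turned out 0.5 kcal/mol too low, which counts as a hit.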